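`C/[CH:2]=[CH:3]/[CH:5]=[O:9].CS[C:8](C)=[CH2:4]`

A methyl group sits on C2 and the oxygen O9 on C5 of the aldehyde, with C3 between C2 and C5, while a methyl group and a methylthio group share C8 of the partner, next to the methylene end C4: `C/[CH:2]=[CH:3]/[CH:5]=[O:9].CS[C:8](C)=[CH2:4]>>CS[C@:8]1(C)[O:9][CH:5]=[CH:3][C@H:2](C)[CH2:4]1`

As drawn, from left to right, this step is a hetero-Diels-Alder reaction of a heterodiene with an alkene.

C2-C4 and O9-C8 are the new bonds, and a ring of six atoms closes in the product. C3-C5 rises to a double bond, while C2-C3, C5-O9 and C4-C8 each drop to a single bond.

What should such a step cost? The forecaster reasoned that the sulfur lone pair would push electron density onto C4 and that this polarization would ease the barrier. The forecaster argued that the groups on C8 and the methyl on C2 would exact some cost. It also expected that the aldehyde would have to adopt its less favoured s-cis form. The forecaster judged the barrier from the balance of these effects.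

What should the step release? The forecaster reasoned that exchanging two pi bonds for two new single bonds would release much energy. It expected a smaller release than in an all-carbon cycloaddition, since a carbonyl pi bond would be lost and the product would hold a quaternary centre.

How high is the climb? The setting, unless another is named: electronic energy, ωB97M-V/def2-TZVP//B3LYP-D3(BJ)/def2-SVP, the gas phase, with a barrier measured from the separated molecules. The calculation arrives at a barrier of 16.9 kcal/mol at ωB97M-V/def2-TZVP//B3LYP-D3(BJ)/def2-SVP in the gas phase, in electronic energy, above the separated molecules. As to this height, the blind forecast of 18.0 kcal/mol for the barrier in electronic energy above the separated molecules at ωB97M-V/def2-TZVP//B3LYP-D3(BJ)/def2-SVP in the gas phase was 1.1 kcal/mol too high, which counts as a hit.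

What happens to that height as the kind of energy changes? With zero-point energy the saddle point stands at a barrier of 18.9 kcal/mol at ωB97M-V/def2-TZVP//B3LYP-D3(BJ)/def2-SVP in the gas phase, in electronic energy with zero-point energy, above the separated molecules. Enthalpy comes next, with a barrier of 18.0 kcal/mol at ωB97M-V/def2-TZVP//B3LYP-D3(BJ)/def2-SVP in the gas phase, in enthalpy, above the separated molecules. Free energy brings a barrier of 32.5 kcal/mol at ωB97M-V/def2-TZVP//B3LYP-D3(BJ)/def2-SVP in the gas phase, in free energy (harmonic, 1 atm), above the separated molecules. Treating the low modes after Grimme gives a barrier of 32.7 kcal/mol at ωB97M-V/def2-TZVP//B3LYP-D3(BJ)/def2-SVP in the gas phase, in free energy (low modes after Grimme, 1 atm), above the separated molecules.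

The standard state of a dissolved species fixes the concentration to which its free energy refers, in place of a gas pressure. On that footing the harmonic treatment has a barrier of 30.6 kcal/mol at ωB97M-V/def2-TZVP//B3LYP-D3(BJ)/def2-SVP in the gas phase, in free energy (harmonic, 1 M), above the separated molecules. The Grimme treatment has a barrier of 30.8 kcal/mol at ωB97M-V/def2-TZVP//B3LYP-D3(BJ)/def2-SVP in the gas phase, in free energy (low modes after Grimme, 1 M), above the separated molecules.

Where does the step lead? The path ends with a reaction energy of -24.6 kcal/mol at ωB97M-V/def2-TZVP//B3LYP-D3(BJ)/def2-SVP in the gas phase, in electronic energy, between the minima at the two ends of the path. The geometry method has a reaction energy of -20.2 kcal/mol at B3LYP-D3(BJ)/def2-SVP in the gas phase, in electronic energy, between the minima at the two ends of the path. The two sides also show a reaction energy of -28.6 kcal/mol at ωB97M-V/def2-TZVP//B3LYP-D3(BJ)/def2-SVP in the gas phase, in electronic energy, between the separate, relaxed molecules of the two sides. The blind forecast of -24.0 kcal/mol for the reaction energy in electronic energy between the separate, relaxed molecules of the two sides at ωB97M-V/def2-TZVP//B3LYP-D3(BJ)/def2-SVP in the gas phase was 4.6 kcal/mol too high.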